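The question: what barrier separates `CN(C)C(=O)[C:7]1=[CH:1][CH2:6][O:3][C:9](=O)[CH2:8]1` from carbon dioxide and the diene `C=CC(=C)C(=O)N(C)C`, and what does that barrier come to at each level of theory?

The reactant is a six-membered cyclic ester. C7 carries the dimethylamide group and is double-bonded to C1. C1 is bonded to the methylene carbon C6, which holds the ring oxygen O3. Next to O3 stands the carbonyl carbon C9, and a second methylene carbon, C8, links C9 back to C7. Two bonds must break, C8-C9 and C6-O3. C8-C7, C1-C6 and O3-C9 each rise to a double bond, and C7-C1 drops to a single bond.

The forecaster pictured a retro-cycloaddition with one transition state and both bonds partly broken. The forecaster reasoned that the dimethylamide group would lower the barrier a little by taking up negative character during the opening. It expected the full stability of carbon dioxide to arrive only once both bonds had gone, so that much of the driving force would come late. For the overall energy, the forecaster thought the two lost single bonds would cost more than the new pi bonds return. It concluded that the exceptional stability of carbon dioxide should still leave the reaction clearly downhill.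

Barriers are counted from the reactant at its lowest located minimum; unless something else is named they are given in electronic energy, in the gas phase, at ωB97M-V/def2-TZVP//B3LYP-D3(BJ)/def2-SVP. For this ring opening the calculation finds a barrier of 44.4 kcal/mol in electronic energy above the reactant at its lowest located minimum at ωB97M-V/def2-TZVP//B3LYP-D3(BJ)/def2-SVP in the gas phase. The blind forecast of 37.0 kcal/mol for the barrier in electronic energy above the reactant at its lowest located minimum at ωB97M-V/def2-TZVP//B3LYP-D3(BJ)/def2-SVP in the gas phase lies 7.4 kcal/mol under the calculated value.

Next comes the balance between the two sides. The whole step carries a reaction energy of 2.4 kcal/mol in electronic energy between the separate, relaxed molecules of the two sides at ωB97M-V/def2-TZVP//B3LYP-D3(BJ)/def2-SVP in the gas phase. The blind forecast of -20.0 kcal/mol for the reaction energy in electronic energy between the separate, relaxed molecules of the two sides at ωB97M-V/def2-TZVP//B3LYP-D3(BJ)/def2-SVP in the gas phase lies 22.4 kcal/mol under the calculated value.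

Now the same saddle point at other levels. On the geometries optimised at B3LYP-D3(BJ)/def2-SVP, the saddle point's and those of the minima on both sides, the barrier in electronic energy above the reactant at its lowest located minimum in the gas phase comes to 38.8 kcal/mol at B3LYP-D3(BJ)/def2-SVP, 39.7 kcal/mol at B3LYP/6-31G(d), 41.9 kcal/mol at ωB97X-D/6-311+G(d,p), 46.4 kcal/mol at ωB97X-D/def2-SVP and 44.4 kcal/mol at ωB97M-V/def2-TZVP. Taking the shifts one at a time, set against B3LYP-D3(BJ)/def2-SVP, B3LYP/6-31G(d)//B3LYP-D3(BJ)/def2-SVP moves the barrier, counted from the reactant at its lowest located minimum, by 1.0 kcal/mol, which counts as about the same, both in electronic energy in the gas phase. A second pairing: set against B3LYP-D3(BJ)/def2-SVP, ωB97X-D/6-311+G(d,p)//B3LYP-D3(BJ)/def2-SVP raises the barrier, counted from the reactant at its lowest located minimum, by 3.1 kcal/mol, both in electronic energy in the gas phase. And for the last pairing, set against B3LYP-D3(BJ)/def2-SVP, ωB97X-D/def2-SVP//B3LYP-D3(BJ)/def2-SVP raises the barrier, counted from the reactant at its lowest located minimum, by 7.6 kcal/mol, both in electronic energy in the gas phase.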